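`CN(C)C(=O)[C:3]1=[CH:5][C@@H:8](C)[C:7](=[O:6])[CH2:2]1`

No bond has to be made and two have to be broken, C8-C7 and C2-C7, in the reaction `CN(C)C(=O)[C:3]1=[CH:5][C@@H:8](C)[C:7](=[O:6])[CH2:2]1>>CN(C)C(=O)[C:3](/[CH:5]=[CH:8]/C)=[CH2:2].[C-:7]#[O+:6]`. The step drawn here, read from left to right, is a cheletropic loss of carbon monoxide from a cyclic ketone to a diene. The reactant, `C[C@@H:8]1[CH:5]=[C:3](C(=O)N(C)C)[CH2:2][C:7]1=[O:6]`, is a five-membered ring of C3, C5, C8, C7 and C2, in which the ketone carbon C7 is double-bonded to O6 and flanked by C8 and C2. C8 is a stereocentre: it carries a methyl group and one hydrogen, and it is bonded to C5. C2 is a methylene carbon bonded to C3. C3 and C5 share the double bond of the ring; C3 bears the dimethylamide group and C5 bears one hydrogen. C7 and O6 leave as carbon monoxide, `[C-:7]#[O+:6]`, drawn with a triple bond, a formal negative charge on C7 and a formal positive charge on O6. The other product is the open-chain diene `[CH2:2]=[C:3](/[CH:5]=[CH:8]/C)C(=O)N(C)C`. In it, C3-C2 rises to a double bond, C8-C5 rises to a double bond, and C5-C3 drops to a single bond. The new double bond at C5 and C8 is drawn trans, with the methyl group on C8 and C3 on C5 on opposite sides, and C8 is no longer a stereocentre. The zero of every barrier is the reactant at its lowest located minimum; the structures are the gas-phase ones throughout, and a solvent model is laid on them in single-point calculations; one level serves throughout, B3LYP-D3(BJ)/def2-SVP, and the energies are electronic. This step has a barrier of 52.2 kcal/mol in a conductor-like polarizable continuum model of acetonitrile and one of 53.6 kcal/mol in the SMD (solvation model based on density) continuum model of acetonitrile, and the shift is +1.4 kcal/mol. With 453 steps of this class counted, the shift of the barrier has +1.3 kcal/mol as its median and +1.0 kcal/mol to +2.1 kcal/mol as the span of eight in ten; this step, itself counted, lies within that span. As for a further step of this class, the barrier in the SMD model of acetonitrile is estimated as the one in the conductor-like model of acetonitrile plus 1.3 kcal/mol; the margin on that is 0.8 kcal/mol, the span's greatest distance from the median; the margin speaks of the shift alone and leaves open whether either model is right; the margin of this class is larger than half of its median shift (0.8 kcal/mol against 1.3 kcal/mol): in eight of ten counted steps the barrier shifts the same way, by +1.0 kcal/mol at one end and +2.1 kcal/mol at the other. Carried out on this step, the rule gives 52.2 kcal/mol plus 1.3 kcal/mol, that is 53.5 kcal/mol; computed in the SMD model of acetonitrile, the barrier is 53.6 kcal/mol, and that leaves 0.1 kcal/mol, inside the margin; without the 1.3 kcal/mol of the rule the gap is 1.4 kcal/mol.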